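`C=CC[N:5]=[N+:6]=[N-:4].COC(=O)O[CH:7]=[C:1](C)C`

Five atoms make up the ring in which the bonds change: N5, N6 and N4 of `C=CC[N:5]=[N+:6]=[N-:4]`, and C7 and C1 of `COC(=O)O[CH:7]=[C:1](C)C`. In the azide, N5 carries the allyl group and N4 is the terminal nitrogen, with N6 between them. In the alkene, C1 carries two methyl groups, and C7 carries a hydrogen and the oxygen of the methyl carbonate group.

The two nitrogen ends can meet the two carbons in two ways, and two bonds form on each path. On the methyl-bearing carbon at terminal nitrogen path, drawn as `C=CC[N:5]=[N+:6]=[N-:4].COC(=O)O[CH:7]=[C:1](C)C>>C=CC[N:5]1[N:6]=[N:4][C:1](C)(C)[C@H:7]1OC(=O)OC`, N5-C7 and N4-C1 are the new bonds. On the methyl-bearing carbon at substituted nitrogen path, drawn as `C=CC[N:5]=[N+:6]=[N-:4].COC(=O)O[CH:7]=[C:1](C)C>>C=CC[N:5]1[N:6]=[N:4][C@@H:7](OC(=O)OC)[C:1]1(C)C`, N5-C1 and N4-C7 are the new bonds. Each product holds a five-membered ring of N5, N6, N4, C7 and C1, and in each N5-N6 drops to a single bond, as does C7-C1. The products differ in where the carbonate group stands: on the carbon bonded to N5 in one, on the carbon bonded to N4 in the other.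

The drawings fix which atoms meet and leave every distance and energy open. Three things have to be known. How long are the new bonds at each saddle point? How high is each barrier? And what separates the two transition states?

The terms need fixing: charges are IAO charges and bond orders are Wiberg bond orders in the IAO basis, at B3LYP-D3(BJ)/def2-SVP. Take the pairing of N5 with C7. The optimised structure has 2.17 Å for N5-C7 and 2.10 Å for N4-C1 at the transition state of the methyl-bearing carbon at terminal nitrogen path. The other pairing puts N5 on C1, and its saddle point shows 2.18 Å for N5-C1 and 2.11 Å for N4-C7 at the transition state of the methyl-bearing carbon at substituted nitrogen path. Where do these structures stand on the way from the starting molecules to the ring? The transition state is early in both paths.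

Distances carry no energy, and the barriers are the next thing to ask for. Unless something else is named, an energy here is an electronic energy at ωB97M-V/def2-TZVP on geometries from B3LYP-D3(BJ)/def2-SVP in the gas phase and a barrier is counted from the separated molecules. The two paths share their starting molecules. In the calculation, from the methyl-bearing carbon at terminal nitrogen path to the methyl-bearing carbon at substituted nitrogen path the barrier in electronic energy above the separated molecules at ωB97M-V/def2-TZVP//B3LYP-D3(BJ)/def2-SVP in the gas phase goes up by 3.1 kcal/mol, from 18.6 kcal/mol to 21.7 kcal/mol. What does that gap say about the two paths? The methyl-bearing carbon at terminal nitrogen path is favoured over the methyl-bearing carbon at substituted nitrogen path, of the paths computed.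

Now for what separates them, one question at a time. What of the ring products, measured against the same starting molecules? The reaction energy in electronic energy between the separate, relaxed molecules of the two sides at ωB97M-V/def2-TZVP//B3LYP-D3(BJ)/def2-SVP in the gas phase on the methyl-bearing carbon at substituted nitrogen path, -31.8 kcal/mol, is higher than that on the methyl-bearing carbon at terminal nitrogen path, -37.8 kcal/mol.

And the charges at the saddle points? The two paths are about the same in the charge on N5 and the charge on N4, all at the transition state. The two carbons remain to be read. With N5 on C7, the optimised structure has C7 with a charge of 0.08 e at the transition state of the methyl-bearing carbon at terminal nitrogen path and C1 with a charge of 0.01 e. With N5 on C1, the saddle point has C1 with a charge of 0.06 e at the transition state of the methyl-bearing carbon at substituted nitrogen path and C7 with a charge of 0.02 e.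

How do the two new bonds stand against each other within one saddle point? N5-C7 at the transition state of the methyl-bearing carbon at terminal nitrogen path, 2.17 Å, is longer than N4-C1, 2.10 Å. On the other path, N4-C7 at the transition state of the methyl-bearing carbon at substituted nitrogen path, 2.11 Å, is shorter than N5-C1, 2.18 Å.

One check remains: what happens to the two barriers with the energies taken from the method that made the geometries? Computed that way, the barrier in electronic energy above the separated molecules at B3LYP-D3(BJ)/def2-SVP in the gas phase on the methyl-bearing carbon at substituted nitrogen path, 14.6 kcal/mol, is higher than that on the methyl-bearing carbon at terminal nitrogen path, 11.0 kcal/mol.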